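How much of a new bond does it take for an open chain to commit to a ring? Keep that question in mind, and start with the step as drawn: `C/[N:2]=[CH:5]/[N-:7][N+:6]#[C:1]c1cc(F)cc(F)c1>>C[n:2]1[cH:5][n:7][n:6][c:1]1-c1cc(F)cc(F)c1`.

As drawn, from left to right, this step is a ring closure of an N-imidoyl nitrile imine to a 4H-1,2,4-triazole.

Now read the left side along the chain. The methyl group sits on N2, and N2 carries a double bond to C5, which bears one hydrogen. C5 is joined to N7, with its formal negative charge. N7 is joined to N6, with its formal positive charge, and N6 carries a triple bond to C1. The difluorophenyl group sits on C1. Now look at the right side: you see a five-membered ring.

What has to happen? As drawn, exactly one bond forms, C1-N2, and no bond breaks. The rest is a reshuffling around the ring: C1-N6 gives up its triple bond, C5-N2 drops to a single bond and N7-C5 gains double-bond character. So here are your questions. How far apart are the two ends at the saddle point? How much of each change has happened there? And what charge do the two ends carry as they meet?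

Take the geometry to begin with. The optimised saddle point has a single imaginary frequency of 184i cm-1. It holds C1-N2 measuring 2.46 Å at the transition state, and the finished ring has C1-N2 measuring 1.38 Å at the product end of the path.

How much bond is that? For this we need a definition: the bond orders are of Wiberg's kind, in the IAO basis and the charges are IAO charges, at B3LYP-D3(BJ)/def2-SVP. The transition state carries C1-N2 with a bond order of 0.19 at the transition state. In the calculation, C1-N2 has made 12% of its change in bond order, and that answers our opening question. What about the bonds along the chain? There you find C5-N2 with a bond order of 1.74, N7-C5 with a bond order of 1.18 and C1-N6 with a bond order of 2.20.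

And the two ends themselves? The open chain has a charge of 0.09 e on C1 at the reactant end of the path and a charge of -0.34 e on N2. The saddle point has a charge of 0.15 e on C1 at the transition state and a charge of -0.33 e on N2.

So where on the path are we? This is an early transition state, and along the path the bonds change in one stage.

Only now do we turn to energies, and here is the convention: the level is ωB97M-V/def2-TZVP//B3LYP-D3(BJ)/def2-SVP in the gas phase, the energies are given in electronic energy and a barrier is counted from the minimum at the reactant end of the path, unless something else is named. How high is the pass? The step has a barrier that comes to 4.6 kcal/mol above the minimum at the reactant end of the path, in electronic energy at ωB97M-V/def2-TZVP//B3LYP-D3(BJ)/def2-SVP in the gas phase. And where does the step end? The calculation closes the path with a -61.8 kcal/mol reaction energy between the minima at the two ends of the path, in electronic energy at ωB97M-V/def2-TZVP//B3LYP-D3(BJ)/def2-SVP in the gas phase.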